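At the reactant end of the path, before any bond has started to change, the two partners are still separate molecules, each neutral overall, and the whole step can be read from their structures: `CC(=O)[N-:5][N+:4](C)=[CH2:8].CN(C)[CH:6]=[CH2:2]>>CC(=O)[N:5]1[N:4](C)[CH2:8][C@H:6](N(C)C)[CH2:2]1`.

As drawn, from left to right, this step is a 1,3-dipolar cycloaddition of an azomethine imine to an alkene.

The azomethine imine `CC(=O)[N-:5][N+:4](C)=[CH2:8]` reacts across a chain of three heavy atoms, N5, N4 and C8. N5 is one end of this chain; it carries a formal negative charge and is bonded to the carbonyl carbon of an acetyl group. N4 is the middle atom; it carries a formal positive charge and a methyl group, and it is singly bonded to N5 and doubly bonded to C8. C8 is the other end, a methylene end with two hydrogens and no further substituent. The alkene `CN(C)[CH:6]=[CH2:2]` has two carbons joined by a double bond. C2 is its methylene end, with two hydrogens. C6 bears one hydrogen and a dimethylamino group, whose nitrogen is attached directly to this reacting carbon and carries no formal charge. Each partner therefore brings one reacting atom with a substituent and one methylene end.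

The reaction as drawn pairs these atoms crosswise: the methylene end of the azomethine imine meets the substituted carbon of the alkene, and the acetyl-bearing nitrogen meets the methylene end of the alkene. C8-C6 forms, and N5-C2 forms. No bond breaks in the drawn structures. C8-N4 drops to a single bond, and C6-C2 drops to a single bond. The nitrogen-nitrogen bond stays single as drawn, and the acetyl, methyl and dimethylamino groups stay attached to the atoms that bore them.

The product `CC(=O)[N:5]1[N:4](C)[CH2:8][C@H:6](N(C)C)[CH2:2]1` is a ring of five atoms, running N5, N4, C8, C6, C2 and closing back to N5. In it, N5 bears the acetyl group, N4 the methyl group and C6 the dimethylamino group, while C8 and C2 are both methylene groups. The formal charges of the reactant are gone. C6, with its hydrogen, its dimethylamino group, C8 and C2, is a stereocentre in the drawn product. The saddle point between these two ends has the exo shape.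

Counted from the complex of the two partners, the energies are electronic, at B3LYP-D3(BJ)/def2-SVP in the gas phase; how far a bond has come is measured by the share made of its change in Wiberg bond order from end to end of the path. The step has a barrier of 17.2 kcal/mol and a reaction energy of -30.4 kcal/mol. At the saddle point C8-C6 measures 2.19 Å (bond order 0.38) and N5-C2 measures 2.17 Å (bond order 0.34). There the two forming bonds have come 37% of their way on the mean; in its class, 120 steps computed alike, the median is 31% and eight of ten lie between 27% and 34%: this step lies over the upper end of that span. Of these steps the half with a reaction energy of -37.5 kcal/mol or under has its saddle points at a median of 31%, the other half at 32%: within a point of each other: in this class the two halves do not part; this step is of the less downhill half. Taken class by class, 87 classes computed alike: the classes' saddle points lie at a median of 27% in the third with the most downhill median reaction energies (-107.9 kcal/mol to -31.5 kcal/mol), 39% in the middle third, 51% in the third at the uphill end (-9.5 kcal/mol to +39.7 kcal/mol); this step's class, at -37.5 kcal/mol, belongs to the first third; for related steps textbooks know this direction, the more downhill the earlier the saddle point, as the Hammond postulate. A next step of this step's class has 4 points to allow for around the class's median: eight of ten or more of its steps keep within that.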